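`CC/[CH:7]=[CH:2]/[CH:4]=[O:3].CO/[CH:8]=[CH:1]\C`

The ring in which the bonds change at the saddle point has six reacting atoms, C7, C2, C4, O3, C8 and C1, and they come from the two molecules of this step: `CC/[CH:7]=[CH:2]/[CH:4]=[O:3].CO/[CH:8]=[CH:1]\C>>CC[C@@H:7]1[CH:2]=[CH:4][O:3][C@H:8](OC)[C@@H:1]1C`. The step drawn here, read from left to right, is a hetero-Diels-Alder reaction of a heterodiene with an alkene.

One molecule holds the chain C7, C2, C4, O3, with an ethyl group on C7 and the carbonyl oxygen O3 at the other end. The other molecule brings the double bond between C8 and C1, with a methoxy group on C8 and a methyl group on C1. Two bonds form: C7-C1 is a new bond and O3-C8 is a new bond. In the same step C2-C4 rises to a double bond, C7-C2 drops to a single bond, C4-O3 drops to a single bond and C1-C8 drops to a single bond. The transition state is endo, with methyl as the reference group.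

The saddle point and the minima on both sides were optimised at B3LYP-D3(BJ)/def2-SVP, and each of the four other levels is a single point on those structures. What is open can be put as three questions. How high is the barrier at the level of the geometry? What barrier does each other level assign to this same saddle point? And how large is the difference from level to level?

The level is B3LYP-D3(BJ)/def2-SVP in the gas phase, the energies are given in electronic energy and a barrier is counted from the separated molecules, unless something else is named. The step has a 12.1 kcal/mol barrier above the separated molecules, in electronic energy at B3LYP-D3(BJ)/def2-SVP in the gas phase. The single points start with a 21.3 kcal/mol barrier above the separated molecules, in electronic energy at B3LYP/def2-SVP//B3LYP-D3(BJ)/def2-SVP in the gas phase. The next of them brings a 14.4 kcal/mol barrier above the separated molecules, in electronic energy at M06-2X/6-31G(d)//B3LYP-D3(BJ)/def2-SVP in the gas phase. Then comes a 14.8 kcal/mol barrier above the separated molecules, in electronic energy at PBE0-D3(BJ)/def2-TZVP//B3LYP-D3(BJ)/def2-SVP in the gas phase. The series closes with an 18.7 kcal/mol barrier above the separated molecules, in electronic energy at ωB97M-V/def2-TZVP//B3LYP-D3(BJ)/def2-SVP in the gas phase.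

Now the two ends of the step, taken through the levels in the same order. The calculation assigns the step a reaction energy of -31.7 kcal/mol between the separate, relaxed molecules of the two sides, in electronic energy at B3LYP-D3(BJ)/def2-SVP in the gas phase. The single points begin with a reaction energy of -22.5 kcal/mol between the separate, relaxed molecules of the two sides, in electronic energy at B3LYP/def2-SVP//B3LYP-D3(BJ)/def2-SVP in the gas phase. Next stands a reaction energy of -39.1 kcal/mol between the separate, relaxed molecules of the two sides, in electronic energy at M06-2X/6-31G(d)//B3LYP-D3(BJ)/def2-SVP in the gas phase. Then comes a reaction energy of -32.9 kcal/mol between the separate, relaxed molecules of the two sides, in electronic energy at PBE0-D3(BJ)/def2-TZVP//B3LYP-D3(BJ)/def2-SVP in the gas phase. The last entry in this series is a reaction energy of -32.2 kcal/mol between the separate, relaxed molecules of the two sides, in electronic energy at ωB97M-V/def2-TZVP//B3LYP-D3(BJ)/def2-SVP in the gas phase.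

That leaves the third question, the barrier of each single point set beside the barrier at the level of the geometry. For the opening level of the series, with B3LYP-D3(BJ)/def2-SVP as the reference, B3LYP/def2-SVP//B3LYP-D3(BJ)/def2-SVP gives a barrier, counted from the separated molecules, that is 9.2 kcal/mol higher, in electronic energy in the gas phase. For the second level, with B3LYP-D3(BJ)/def2-SVP as the reference, M06-2X/6-31G(d)//B3LYP-D3(BJ)/def2-SVP gives a barrier, counted from the separated molecules, that is 2.3 kcal/mol higher, in electronic energy in the gas phase. For the third, with B3LYP-D3(BJ)/def2-SVP as the reference, PBE0-D3(BJ)/def2-TZVP//B3LYP-D3(BJ)/def2-SVP gives a barrier, counted from the separated molecules, that is 2.7 kcal/mol higher, in electronic energy in the gas phase. For the fourth, with B3LYP-D3(BJ)/def2-SVP as the reference, ωB97M-V/def2-TZVP//B3LYP-D3(BJ)/def2-SVP gives a barrier, counted from the separated molecules, that is 6.6 kcal/mol higher, in electronic energy in the gas phase.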